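`C[c:5]1[nH][o:9][c:8](=[O:3])[c:1]1N`

A: Begin with the ring in which the bonds change. At the saddle point the reacting atoms form a ring of four atoms: C5, C1, C8 and O9.

B: Give me the structures, so that I can place those atoms.

A: The reactant is `C[c:5]1[nH][o:9][c:8](=[O:3])[c:1]1N`, a five-membered ring. C5 carries the methyl group and is joined to the ring nitrogen. C1 carries the amino group. C8 carries the exocyclic oxygen O3 and is joined to the ring oxygen O9. The product is `C[C:5]1([C:1](N)=[C:8]=[O:3])N[O:9]1`.

B: Then O9 changes its carbon partner.

A: Yes. C8-O9 breaks and C5-O9 forms. O9 stays on the nitrogen, so a three-membered ring of C5, nitrogen and O9 closes in the product.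

B: And the chain that is left outside that small ring?

A: C1-C5 drops to a single bond, and C8-C1 rises to a double bond. C8 keeps O3, so C1, C8 and O3 stand in a row of two double bonds, with the amino group still on C1.

B: Where was the geometry found?

A: At B3LYP-D3(BJ)/def2-SVP, for the saddle point and for the minima on both sides. Every other level is a single point on those geometries.

B: So two questions are open. How high is the barrier at each level? How much does the number move when the level changes?

A: One convention comes before any energy: barriers are counted from the minimum at the reactant end of the path; unless something else is named they are given in electronic energy, in the gas phase, at B3LYP-D3(BJ)/def2-SVP.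

B: Go through the levels, one functional after another.

A: The calculation gives this: on the geometries optimised at B3LYP-D3(BJ)/def2-SVP, the saddle point's and those of the minima on both sides, the barrier in electronic energy above the minimum at the reactant end of the path in the gas phase comes to 79.9 kcal/mol at B3LYP/def2-SVP, 82.2 kcal/mol at M06-2X/def2-TZVP, 78.4 kcal/mol at ωB97M-V/def2-TZVP and 80.1 kcal/mol at B3LYP-D3(BJ)/def2-SVP.

B: And the energy between the two ends of the path?

A: At the geometry's own level the calculation gives a reaction energy of 55.5 kcal/mol in electronic energy between the minima at the two ends of the path at B3LYP-D3(BJ)/def2-SVP in the gas phase. With the dispersion term left out it gives a reaction energy of 55.1 kcal/mol in electronic energy between the minima at the two ends of the path at B3LYP/def2-SVP//B3LYP-D3(BJ)/def2-SVP in the gas phase. The next functional yields a reaction energy of 50.1 kcal/mol in electronic energy between the minima at the two ends of the path at M06-2X/def2-TZVP//B3LYP-D3(BJ)/def2-SVP in the gas phase. The remaining one yields a reaction energy of 50.8 kcal/mol in electronic energy between the minima at the two ends of the path at ωB97M-V/def2-TZVP//B3LYP-D3(BJ)/def2-SVP in the gas phase.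

B: Now the shifts of the barrier against the geometry's own level, in the same order. What does the dispersion term do?

A: By the calculation, at B3LYP-D3(BJ)/def2-SVP, in electronic energy, the D3(BJ) dispersion term moves the barrier, counted from the minimum at the reactant end of the path, by 0.2 kcal/mol, which counts as about the same.

B: And the change of functional and basis set?

A: For the one, going from B3LYP-D3(BJ)/def2-SVP to M06-2X/def2-TZVP//B3LYP-D3(BJ)/def2-SVP, in electronic energy in the gas phase, raises the barrier, counted from the minimum at the reactant end of the path, by 2.1 kcal/mol.

B: And for the other?

A: There, going from B3LYP-D3(BJ)/def2-SVP to ωB97M-V/def2-TZVP//B3LYP-D3(BJ)/def2-SVP, in electronic energy in the gas phase, lowers the barrier, counted from the minimum at the reactant end of the path, by 1.7 kcal/mol.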